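Which bonds have to be made and broken in `CC[C:1](=[O:3])/[CH:2]=[C:5](/C)[O:6][C:8](=O)c1cccnc1>>CC/[C:1]([O:3][C:8](=O)c1cccnc1)=[CH:2]/[C:5](C)=[O:6]`? O3-C8 forms and O6-C8 breaks. No other bond appears or vanishes between the two drawn structures. The atom that changes partner is C8, and O3 and O6 are the two oxygens between which it passes.

As drawn, from left to right, this step is a 1,5-shift of an acyl group between the two oxygens of an enol ester of a 1,3-dicarbonyl compound.

What is the reactant? It is an enol ester. C1 is a ketone carbon, doubly bonded to O3 and carrying an ethyl group. C2 is a vinylic carbon with one hydrogen, joined to C1 on one side and doubly bonded to C5 on the other. C5 carries a methyl group and O6, and O6 is the single-bonded ester oxygen that links C5 to C8.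

What is the product? It is again an enol ester, an isomer of the reactant with the two ends exchanged. C5 is now the ketone carbon, doubly bonded to O6 and still carrying its methyl group. C1 is now the enol carbon, still carrying its ethyl group and now bonded to the ester oxygen O3, which links it to C8.

Which other bonds change along the chain of atoms between the two oxygens? There are four, and the drawn structures show each of them. C1-C2 rises to a double bond and C2-C5 drops to a single bond. C5-O6 rises to a double bond and O3-C1 drops to a single bond.

What does the travelling group bear? C8 is a carbonyl carbon, and it keeps its own doubly bonded oxygen in both structures. It also keeps a pyridine ring, joined through a ring carbon that has a single ring carbon between it and the ring nitrogen.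

What sits at the two ends of the chain? An ethyl group stands on C1 and a methyl group on C5, and the one hydrogen on C2 lies between them. These groups stay on their carbons from reactant to product.

A bond's progress is the share made of its change in Wiberg bond order from end to end of the path; the energies, electronic, in the gas phase, at B3LYP-D3(BJ)/def2-SVP, count from the minimum at the reactant end of the path. The step has a barrier of 15.0 kcal/mol and a reaction energy of +0.5 kcal/mol. The saddle point has O3-C8 at 1.72 Å (bond order 0.49) and O6-C8 at 1.72 Å (bond order 0.50). At the saddle point the two forming and breaking bonds have come 50% of their way on the mean; its class, 73 steps computed alike, has a median of 50%, with eight of ten from 49% to 51%: this step lies at that median. Of these steps the half with a reaction energy of +0.3 kcal/mol or under has its saddle points at a median of 50%, the other half at 51%: within a point of each other: in this class the two halves do not part; this step is of the half with the higher reaction energies. Three classes, computed alike and ordered by their median reaction energies, each with that median and, behind it, the median of how far the bonds have come at its saddle points: a retro-Diels-Alder loss of dinitrogen from the bicyclic adduct of an azine and an alkene, 196 steps: -35.2 kcal/mol, 39%; a [2+2] cycloaddition of a ketene with a carbonyl compound to a beta-lactone, 342 steps: -30.7 kcal/mol, 34%; this step's class, 73 steps: +0.3 kcal/mol, 50%. On a next step of this step's class allow for one point to either side of the class's median: eight of ten or more of its steps lie within that.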